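Which bonds are made and broken, and between which labelled atoms, in the step `CC(=O)[C:8]([C:3](C)=[O:1])=[C:2]=[O:7].C[C:9]#[C:4]C>>CC(=O)[c:8]1[c:3](C)[o:1][c:9](C)[c:4](C)[c:2]1=[O:7]`?

The step drawn here, read from left to right, is a [4+2] cycloaddition of an alpha-oxoketene with an alkyne to a 4H-pyran-4-one.

Two bonds have to be made: O1-C9, from the carbonyl oxygen of an acetyl group to one alkyne carbon, and C2-C4, from the ketene carbon to the other alkyne carbon. No bond breaks as drawn. In the ketene `CC(=O)[C:8](=[C:2]=[O:7])[C:3](C)=[O:1]`, C8 is double-bonded to C2, and C2 is double-bonded to O7. C8 bears two acetyl groups; the carbonyl carbon of one of them is C3, which carries a methyl group and O1. In the alkyne `C[C:9]#[C:4]C`, a triple bond joins C9 and C4, and each of these carbons bears one methyl group. O1-C3 drops to a single bond. C8-C2 drops to a single bond. C3-C8 rises to a double bond. C9-C4, triple in the alkyne, is a double bond in the product `CC(=O)[c:8]1[c:3](C)[o:1][c:9](C)[c:4](C)[c:2]1=[O:7]`. The ring of that product has six atoms, in the sequence O1, C3, C8, C2, C4, C9, with O7 as the carbonyl oxygen on C2.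

No structure was relaxed in a solvent model: each such model acts on the gas-phase geometries as they are; the barriers told here are electronic energies, all at B3LYP-D3(BJ)/def2-SVP; a barrier is counted from the separated molecules. This step's barrier stands at 12.5 kcal/mol in the gas phase and at 13.4 kcal/mol in a conductor-like polarizable continuum model of toluene; the shift with the change of medium is +0.9 kcal/mol. In the class as counted, 277 steps, this change of medium moves the barrier by +1.4 kcal/mol in the median; +0.8 kcal/mol to +1.8 kcal/mol covers eight of ten steps; this step, itself counted, lies within that span. When a further step of the class is taken up, the barrier in the gas phase plus 1.4 kcal/mol serves as the estimate of the one in the conductor-like model of toluene, the margin being 0.6 kcal/mol, the span's greatest distance from the median; that margin is on the change of medium alone. On the present step 12.5 kcal/mol plus 1.4 kcal/mol comes out at 13.9 kcal/mol; the calculation in the conductor-like model of toluene gives 13.4 kcal/mol, and that leaves 0.5 kcal/mol, inside the margin; the barrier in the gas phase, left as it is, lies 0.9 kcal/mol from the value computed in the conductor-like model of toluene. This step's gas-phase barrier is better taken from ωB97M-V/def2-TZVP, which on the same geometries gives 19.7 kcal/mol.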